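I look at the drawn structures and nothing else. One molecule is `CC[CH:3]=[N+:1]=[N-:9]`. C3 carries an ethyl group and a hydrogen. N1 sits in the middle and bears the plus charge. N9 stands at the far end, bears the minus charge and has no substituent at all. The other molecule is the alkyne `CC[C:4]#[C:7]C`. Its triple bond joins C4 and C7. C4 bears an ethyl group. C7 bears a methyl group. The two ends of the triple bond differ by one carbon in the side chain, and that is the only difference I can see.

What must happen? C3 and N9 are the two ends of a three-atom unit. C4 and C7 are the two ends of the triple bond. Each end of one must meet an end of the other, so a ring closes. There are two ways to pair them, and I write both down.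

Path 1 is `CC[CH:3]=[N+:1]=[N-:9].CC[C:4]#[C:7]C>>CC[C@H:3]1[N:1]=[N:9][C:4](CC)=[C:7]1C`. C3-C7 forms and N9-C4 forms. The ring runs C3, N1, N9, C4, C7 and back to C3. The methyl group stands on the ring carbon bonded to C3, and the ethyl group of the alkyne stands on the ring carbon bonded to N9.

Path 2 is `CC[CH:3]=[N+:1]=[N-:9].CC[C:4]#[C:7]C>>CC[C@@H:3]1[N:1]=[N:9][C:7](C)=[C:4]1CC`. C3-C4 forms and N9-C7 forms. The ring runs C3, N1, N9, C7, C4 and back to C3. Now the ethyl group of the alkyne stands on the ring carbon bonded to C3, and the methyl group stands on the ring carbon bonded to N9.

Each product is a ring of five atoms. Each path makes one new carbon-carbon bond and one new carbon-nitrogen bond. In both products C3-N1 drops to a single bond. The triple bond of the alkyne ends as the double bond of the ring. The paths differ only in the pairing.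

Before any number, I set down what a forecaster expected from the structures alone. The forecaster reasoned that methyl and ethyl would act on the triple bond in nearly the same way. The forecaster expected that no strong electronic preference would exist for either pairing. The forecaster judged that swapping methyl and ethyl beside C3 would make very little difference. The forecaster expected that the two barriers would come out essentially the same.

Here the level is ωB97M-V/def2-TZVP//B3LYP-D3(BJ)/def2-SVP in the gas phase, energies are told in electronic energy and a barrier is measured from the separated molecules, save where something else is named. On the two paths: the blind forecast that the two barriers would come out about the same holds: the barrier in electronic energy above the separated molecules at ωB97M-V/def2-TZVP//B3LYP-D3(BJ)/def2-SVP in the gas phase on path 1, 17.3 kcal/mol, and that on path 2, 17.1 kcal/mol, are about the same.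

I want the gap itself, stated plainly. The barrier in electronic energy above the separated molecules at ωB97M-V/def2-TZVP//B3LYP-D3(BJ)/def2-SVP in the gas phase of path 2 and that of path 1 lie 0.2 kcal/mol apart, which counts as about the same. I commit to that and move on. Path 2 and path 1 lie too close to name a winner.

Next I look inside each transition state. The bonds to follow are the two new ones on each path. Bond orders are Wiberg bond orders in the IAO basis, at B3LYP-D3(BJ)/def2-SVP. I take the carbon-carbon bond of path 1: C3-C7 has made 29% of its change in bond order at the transition state of path 1. Its partner is the nitrogen-carbon bond, and N9-C4 has made 23% of its change in bond order. Path 2 gets those two questions as well. C3-C4 has made 29% of its change in bond order at the transition state of path 2, and N9-C7 has made 22% of its change in bond order. Set side by side, the two paths are about the same in the mean share of their change in bond order that the two forming bonds have made and the synchronicity, all at the transition state.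

Where do these transition states stand on their paths? The transition state is early in both paths.

Now I go to the far end of each path. The two products are `CCC1=C(C)[C@@H](CC)N=N1` and `CCC1=C(C)N=N[C@H]1CC`. They carry the same groups on the same ring, in swapped places. The reaction energy in electronic energy between the separate, relaxed molecules of the two sides at ωB97M-V/def2-TZVP//B3LYP-D3(BJ)/def2-SVP in the gas phase on path 1, -58.9 kcal/mol, and that on path 2, -58.8 kcal/mol, are about the same.

I put the two barriers side by side one last time. The barrier in electronic energy above the separated molecules at B3LYP-D3(BJ)/def2-SVP in the gas phase on path 1, 14.0 kcal/mol, and that on path 2, 13.7 kcal/mol, are about the same.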